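`[N-:5]=[N+:4]=[O:3].COC(C[C:8]#[CH:7])OC`

Two bonds have to be made in this step, O3-C7 and N5-C8, and both join atoms that share no bond on the left of the arrow. As drawn, the reaction is `[N-:5]=[N+:4]=[O:3].COC(C[C:8]#[CH:7])OC>>COC(C[c:8]1[n:5][n:4][o:3][cH:7]1)OC`. The step drawn here, read from left to right, is a 1,3-dipolar cycloaddition of nitrous oxide to an alkyne. In `[N-:5]=[N+:4]=[O:3]` the three atoms form a chain: N4 stands in the centre with the formal positive charge, N5 at one terminus with the formal negative charge, and O3 at the other. In `[CH:7]#[C:8]CC(OC)OC` C7 is the terminal alkyne carbon and bears a hydrogen, while C8 carries the methylene group that leads on to a carbon with two methoxy groups. Reading the labels across the arrow, O3 goes to C7 and N5 goes to C8, so the two ends of the chain are tied to the two ends of the triple bond. The product `COC(C[c:8]1[cH:7][o:3][n:4][n:5]1)OC` carries a five-membered ring. In that ring O3 is bonded to N4 and C7, N5 to N4 and C8, and C7 to C8; the methylene group and the two methoxy groups stay outside it. The drawing gives the connections and leaves open what the path costs and where along it the transition state stands, and for these the discussion has to turn to the calculation.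

Unless the sentence names something else, read every energy as electronic energy at B3LYP-D3(BJ)/def2-SVP in the gas phase and every barrier as measured from the complex of the two partners. Here, by bond order is meant the Wiberg bond order in the IAO basis. The pairs to watch are O3 with C7 and N5 with C8: at 4% of the stretch of the path in which the bonds change, the electronic energy at B3LYP-D3(BJ)/def2-SVP in the gas phase is 21.0 kcal/mol above the complex of the two partners, with O3-C7 at 2.39 Å (bond order 0.07), N5-C8 at 2.37 Å (0.09). Where on the path of O3-C7 and N5-C8 does the transition state lie? 33% of the stretch of the path in which the bonds change lies before the transition state. How high is the barrier to forming O3-C7 and N5-C8? The climb that forms O3-C7 and N5-C8 comes out as a barrier of 29.5 kcal/mol at B3LYP-D3(BJ)/def2-SVP in the gas phase, in electronic energy, above the complex of the two partners, set beside a barrier of 33.0 kcal/mol at ωB97M-V/def2-TZVP//B3LYP-D3(BJ)/def2-SVP in the gas phase, in electronic energy, above the complex of the two partners. How far have O3-C7 and N5-C8 come at the transition state? The two forming bonds have made 27% of their change in bond order at the transition state, on average: by that measure (under 40% early, over 60% late) it is early; where it lies on the way, in per cent of the stretch, is another measure. Turning to O3-C7 and N5-C8 at that place, at 33% of the stretch of the path in which the bonds change, the electronic energy at B3LYP-D3(BJ)/def2-SVP in the gas phase is 29.5 kcal/mol above the complex of the two partners, with O3-C7 at 2.12 Å (bond order 0.29), N5-C8 at 2.05 Å (0.37). At 33% of that stretch the path is not yet at its end: the energy there lies 69.7 kcal/mol above the minimum at the product end of the path. For the step as a whole, the calculation has a -40.2 kcal/mol reaction energy at B3LYP-D3(BJ)/def2-SVP in the gas phase, in electronic energy, between the minima at the two ends of the path.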